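`C[C:3](C)=[N+:8]=[N-:2].C[C:1](C1OCCO1)=[CH2:9]`

I start with the groups. On C3, the diazo carbon, sit two methyl groups. C3 is bonded to N8, and N8 to the terminal nitrogen N2. The alkene carbon C1 carries a methyl group and a dioxolane ring. Its partner C9 is a bare methylene end. Here is the step as drawn: `C[C:3](C)=[N+:8]=[N-:2].C[C:1](C1OCCO1)=[CH2:9]>>C[C:3]1(C)[N:8]=[N:2][CH2:9][C@@:1]1(C)C1OCCO1`.

The step drawn here, read from left to right, is a 1,3-dipolar cycloaddition of a diazo compound to an alkene.

Two bonds form: C3-C1 and N2-C9. C3-N8 drops to a single bond, and C1-C9 drops to a single bond. The drawn product holds a five-membered ring of C3, N8, N2, C9 and C1. C3 and C1 both end up quaternary.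

The forecaster reasoned that the methyl groups and the dioxolane ring would press on each other in the transition state. It reasoned that the methyl groups on C3 would make the carbon end more nucleophilic. It judged that the plain alkene would offer only a mediocre orbital match. It expected a barrier above that of a parent diazoalkane adding to a simple terminal alkene. The forecaster reasoned that trading two pi bonds for two sigma bonds would release a large energy. It expected four substituents on adjacent ring carbons to reduce that gain. It also expected the diazo group's lost conjugative stabilisation to reduce it. It thought the step would remain clearly exothermic.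

Now I need a value. The setting, unless another is named: electronic energy, ωB97M-V/def2-TZVP//B3LYP-D3(BJ)/def2-SVP, the gas phase, with a barrier measured from the separated molecules.

I begin with the bare climb. The calculation gives a barrier of 13.6 kcal/mol in electronic energy above the separated molecules at ωB97M-V/def2-TZVP//B3LYP-D3(BJ)/def2-SVP in the gas phase. The blind forecast of 22.0 kcal/mol for the barrier in electronic energy above the separated molecules at ωB97M-V/def2-TZVP//B3LYP-D3(BJ)/def2-SVP in the gas phase turned out 8.4 kcal/mol too high.

I move to the next kind of energy and write down a barrier of 15.3 kcal/mol in electronic energy with zero-point energy above the separated molecules at ωB97M-V/def2-TZVP//B3LYP-D3(BJ)/def2-SVP in the gas phase. Enthalpy comes next, with a barrier of 14.3 kcal/mol in enthalpy above the separated molecules at ωB97M-V/def2-TZVP//B3LYP-D3(BJ)/def2-SVP in the gas phase. Going from electronic energy to enthalpy at B3LYP-D3(BJ)/def2-SVP in the gas phase moves the barrier, counted from the separated molecules, by 0.7 kcal/mol: the two values count as about the same.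

The free energy of activation is the gap in free energy between the saddle point and the starting molecules, the quantity that enters a rate constant. My first value of that kind is a barrier of 29.2 kcal/mol in free energy (harmonic, 1 atm) above the separated molecules at ωB97M-V/def2-TZVP//B3LYP-D3(BJ)/def2-SVP in the gas phase. Going from electronic energy to free energy (harmonic, 1 atm) at B3LYP-D3(BJ)/def2-SVP in the gas phase raises the barrier, counted from the separated molecules, by 15.6 kcal/mol. Treating the low modes separately, I note a barrier of 29.3 kcal/mol in free energy (low modes after Grimme, 1 atm) above the separated molecules at ωB97M-V/def2-TZVP//B3LYP-D3(BJ)/def2-SVP in the gas phase.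

The standard state comes last. I record a barrier of 27.3 kcal/mol in free energy (harmonic, 1 M) above the separated molecules at ωB97M-V/def2-TZVP//B3LYP-D3(BJ)/def2-SVP in the gas phase. Its partner is a barrier of 27.4 kcal/mol in free energy (low modes after Grimme, 1 M) above the separated molecules at ωB97M-V/def2-TZVP//B3LYP-D3(BJ)/def2-SVP in the gas phase.

Now I turn to where the step goes. On that end of the path, the blind forecast of -29.0 kcal/mol for the reaction energy in electronic energy between the separate, relaxed molecules of the two sides at ωB97M-V/def2-TZVP//B3LYP-D3(BJ)/def2-SVP in the gas phase turned out 13.1 kcal/mol too high. The step ends at a -36.2 kcal/mol reaction energy in electronic energy between the minima at the two ends of the path at ωB97M-V/def2-TZVP//B3LYP-D3(BJ)/def2-SVP in the gas phase. I also have a -26.8 kcal/mol reaction energy in electronic energy between the minima at the two ends of the path at B3LYP-D3(BJ)/def2-SVP in the gas phase. Finally I write down a -42.1 kcal/mol reaction energy in electronic energy between the separate, relaxed molecules of the two sides at ωB97M-V/def2-TZVP//B3LYP-D3(BJ)/def2-SVP in the gas phase.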